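`Clc1ccc(-c2ccc[n:8]c2)cc1.C[C:9](=[O:6])[O:5][OH:4]`

N8-O4 forms, H4-O6 forms, O4-H4 breaks and O4-O5 breaks in `Clc1ccc(-c2ccc[n:8]c2)cc1.C[C:9](=[O:6])[O:5][OH:4]>>Clc1ccc(-c2ccc[n+:8]([O-:4])c2)cc1.C[C:9]([OH:6])=[O:5]`. As drawn, from left to right, this step is an oxidation of a pyridine at nitrogen to its N-oxide by a peracid.

On the left stands `Clc1ccc(-c2ccc[n:8]c2)cc1`, built on a six-membered pyridine ring. Its nitrogen, N8, has two ring carbons as neighbours, each of which bears a hydrogen, and N8 itself carries no substituent. A benzene ring is joined to the pyridine ring at the carbon next but one to N8, and a chlorine stands para to that link. Its partner is `C[C:9](=[O:6])[O:5][OH:4]`, peracetic acid. In this molecule a methyl group sits on C9, which has a double bond to O6 and a single bond to O5. The chain continues from O5 to O4, and O4 ends it with H4. On the right stand `[O-][n+]1cccc(-c2ccc(Cl)cc2)c1`, the oxide of the same pyridine, and `CC(=O)O`, acetic acid.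

O4 passes from O5 to N8: the O4-O5 bond breaks and N8-O4 forms. N8 now has a formal positive charge and O4 a formal negative charge, and N8 is the sole partner of O4. H4 passes from O4 to O6: the O4-H4 bond breaks and H4-O6 forms. At C9, the C9-O6 bond drops to a single bond and the O5-C9 bond rises to a double bond. In the acid on the right, O6 is the hydroxyl oxygen and O5 the carbonyl oxygen.

Only the level of the energy changes: the geometries are those of B3LYP-D3(BJ)/def2-SVP; each reaction energy is taken between the separate, relaxed molecules of the two sides; electronic energies in the gas phase are used throughout. This step's reaction energy is -25.6 kcal/mol at B3LYP-D3(BJ)/def2-SVP and -21.6 kcal/mol at ωB97M-V/def2-TZVP: a shift of +4.0 kcal/mol. Within the class, over 58 counted steps, shifts run from +3.8 kcal/mol to +5.0 kcal/mol in eight cases of ten, with a median of +4.1 kcal/mol; this step, one of those counted, lies inside that span. On a further step of the class, add 4.1 kcal/mol to its reaction energy at B3LYP-D3(BJ)/def2-SVP to estimate the one at ωB97M-V/def2-TZVP, usually to within 0.9 kcal/mol (how far the span above reaches from its median); that margin is on the change of level alone. Worked on this step, -25.6 kcal/mol plus 4.1 kcal/mol makes -21.5 kcal/mol; the value computed at ωB97M-V/def2-TZVP is -21.6 kcal/mol; 0.1 kcal/mol apart, inside the margin.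

How often such an estimate holds was counted on some computed cases of the class; for further cases it may hold less often.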